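`CC[C:2](=[O:6])[Si:3](C)(C)C`

You have to make Si3-O6 and break Si3-C2, and this is the step that asks for both: `CC[C:2](=[O:6])[Si:3](C)(C)C>>CC[C:2][O:6][Si:3](C)(C)C`. As drawn, from left to right, this step is a 1,2-shift of silicon from carbon to oxygen in an acylsilane. What do you have on the left? Read the labels with me. C2 carries an ethyl group, a double bond to O6 and a single bond to Si3, and Si3 carries three methyl groups besides. What do you have on the right? C2 still carries the ethyl group, and O6 now stands between C2 and Si3. Count the bonds at C2 as drawn: there are two, one to the ethyl group and one to O6. Si3 keeps its three methyl groups and has changed its partner from C2 to O6. C2-O6 drops to a single bond. Nothing in the ethyl group or the methyl groups changes as drawn. Keep your eyes on Si3, C2 and O6 from here on.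

You need two conventions now. By bond order is meant the Wiberg bond order in the IAO basis, by charge the IAO charge. What follows is electronic energy at B3LYP-D3(BJ)/def2-SVP in the gas phase wherever nothing else is named, with each barrier counted from the minimum at the reactant end of the path.

Join the path at Si3. How far does it stand from O6 and from C2? At 3% of the stretch of the path in which the bonds change the electronic energy at B3LYP-D3(BJ)/def2-SVP in the gas phase is 27.1 kcal/mol above the minimum at the reactant end of the path, with Si3-O6 at 2.22 Å (bond order 0.12), Si3-C2 at 1.93 Å (0.78).

Stay with these two distances and look for the top of the climb. Where does the transition state lie? The transition state comes at 40% of the stretch of the path in which the bonds change. What do Si3-O6 and Si3-C2 look like there? At 40% of the stretch of the path in which the bonds change the electronic energy at B3LYP-D3(BJ)/def2-SVP in the gas phase is 36.5 kcal/mol above the minimum at the reactant end of the path, with Si3-O6 at 1.87 Å (bond order 0.41), Si3-C2 at 2.05 Å (0.47). And how high is that top? The calculation gives a 36.5 kcal/mol barrier in electronic energy above the minimum at the reactant end of the path at B3LYP-D3(BJ)/def2-SVP in the gas phase. Beside it stands a 29.7 kcal/mol barrier in electronic energy above the minimum at the reactant end of the path at ωB97M-V/def2-TZVP//B3LYP-D3(BJ)/def2-SVP in the gas phase.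

Along the path the bonds change in one stage. How far have the bond changes come at the transition state? Judged by how far the bond changes have come at the transition state, 52% on average (under 40% early, over 60% late), the transition state is central; the per cent of the stretch says where it lies on the way, which is another measure.

Now carry on towards the right of the drawing, and keep to the same atoms. O6 is the atom that Si3 is bound for, and C2 is the atom it is leaving. What do you find at Si3-O6 and Si3-C2 where the stretch of changing bonds closes? At 100% of the stretch of the path in which the bonds change the electronic energy at B3LYP-D3(BJ)/def2-SVP in the gas phase is 31.1 kcal/mol above the minimum at the reactant end of the path, with Si3-O6 at 1.76 Å (bond order 0.62), Si3-C2 at 2.47 Å (0.09). Across the step you get a reaction energy of 29.5 kcal/mol in electronic energy between the minima at the two ends of the path at B3LYP-D3(BJ)/def2-SVP in the gas phase.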